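`C[C:3]1(C)O[CH:4]=[C:5](O)[C:6]1=[O:9]`

I begin with the ring in which the bonds change. It has four atoms: C3, C4, C5 and C6. I write the reactant with its labels, `C[C:3]1(C)O[CH:4]=[C:5](O)[C:6]1=[O:9]`. C3 carries two methyl groups and the ring oxygen. C4 sits on the other side of that oxygen and is double-bonded to C5. C5 bears the hydroxyl group. C6 is the carbonyl carbon, bonded to both C5 and C3. I count five atoms in the reactant ring: C3, the oxygen, C4, C5, C6.

Now the product of channel 2, `C[C:3]1(C)O[C@@H:4]1[C:5](O)=[C:6]=[O:9]`. C3, the oxygen and C4 make a ring of three atoms. C5 hangs outside it, and C6 is part of a ketene unit. I read the changes off the two drawings. C3-C4 forms. C3-C6 breaks. C5-C4 drops to a single bond. C6-C5 rises to a double bond. I commit to that list.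

Then channel 1, `C[C:3]1(C)O[CH:4]=[C:5](O)[C:6]1=O>>C[C:3]1(C)O[C@H:4]1[C:5](O)=[C:6]=O`. I go through it bond by bond. C3-C4 forms, C3-C6 breaks, and the same two bonds trade their double-bond character. The list is identical. The two products are drawn with opposite configuration at the new stereocentre, C4. They are mirror images, and the reactant has no stereocentre, so the two channels are one and the same reaction, which gives both enantiomers. Any gap between the channels' numbers comes only from the shapes of the structures computed, not from the hand drawn. I tell the two calculations apart by their names, channel 1 and channel 2.

My questions are these. How long are the forming and the breaking bond at each saddle point? Where does each saddle point sit between reactant and product? How high is each barrier, and what is the gap?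

I take channel 2. For its saddle point the calculation gives that C3-C6 at the transition state of channel 2, 2.28 Å, is longer than C3-C4, 1.87 Å. I note both distances and turn to the other. For channel 1 the calculation gives that C3-C4 at the transition state of channel 1, 1.88 Å, is shorter than C3-C6, 2.28 Å.

Before I speak of how far the bonds have changed, I fix the meaning of the term: bond orders are Wiberg bond orders in the IAO basis, at B3LYP-D3(BJ)/def2-SVP on the data set's geometries. Set side by side, the two channels are about the same in the C3-C4 distance, the C3-C6 distance, the share of its change in bond order that C3-C4 has made and the share of its change in bond order that C3-C6 has made, all at the transition state. On the position of the saddle points, the calculation finds that the transition state is late in both channels.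

Now I need energies, and a convention comes with them: barriers are counted from the reactant as the data set optimised it on its own; unless something else is named they are given in electronic energy, in the gas phase, at B3LYP-D3/TZVP. The energies are the RGD1 data set's own, at B3LYP-D3/TZVP; the set assigned each saddle point to its reaction with a trained classifier and reports no path followed from any of them at a DFT level; bond orders and charges are ours, at B3LYP-D3(BJ)/def2-SVP on the data set's geometries.

What does the ring contraction cost between reactant and product? The calculation finds that the reaction energy in electronic energy at B3LYP-D3/TZVP in the gas phase (between the molecules of the two sides, each as the data set optimised it on its own) on channel 1, 44.7 kcal/mol, and that on channel 2, 44.7 kcal/mol, are about the same.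

How high are the two saddle points? The calculation finds that the barrier in electronic energy at B3LYP-D3/TZVP in the gas phase (above the reactant as the data set optimised it on its own) on channel 1, 85.1 kcal/mol, and that on channel 2, 85.3 kcal/mol, are about the same.

What is the gap? By the calculation, the barrier in electronic energy at B3LYP-D3/TZVP in the gas phase (above the reactant as the data set optimised it on its own) of channel 2 and that of channel 1 lie 0.2 kcal/mol apart, which counts as about the same.

The verdict is that channel 1 and channel 2 lie close together and, as they are the same reaction, there is no winner to name.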